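`C[N+:3]([C-:7](c1ccc([N+](=O)[O-])cc1)[CH:8]=[CH2:1])=[CH2:4]>>C[N:3]1[C:7](c2ccc([N+](=O)[O-])cc2)=[CH:8][CH2:1][CH2:4]1`

`C[Si](C)(C)[C-:7]([CH:8]=[CH2:1])[N+:3](C)=[CH2:4]>>C[Si](C)(C)[C:7]1=[CH:8][CH2:1][CH2:4][N:3]1C`

The two reactions shown share their class: either one, taken from left to right as drawn, is a 1,5-electrocyclisation of a C-vinyl azomethine ylide.

The single change between the two structures is the group on C7: a 4-nitrophenyl ring in the 4-nitrophenyl member, joined to C7 through a ring carbon, and a trimethylsilyl group in the trimethylsilyl member, joined to C7 through silicon. In both members the left-hand side is an open chain. C7 bears the formal negative charge and N3 the formal positive charge; N3 is double-bonded to the methylene carbon C4, and C7 carries the vinyl unit of C8 and its methylene end C1. The right-hand side is a neutral five-membered ring. That ring runs through N3, C4, C1, C8 and C7.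

The right-hand side has one new bond, between the two methylene ends: C4-C1 forms and closes the ring. N3-C4 drops to a single bond, C8-C1 drops to a single bond, and C7-C8 rises to a double bond. Both formal charges are gone.

The changed group sits directly on C7 on both sides, an atom whose bonds change. On the left C7 is the charged carbon between N3 and C8; on the right it is the ring carbon between N3 and C8. C7 is two bonds from C4 and two bonds from C1. In the 4-nitrophenyl member the nitro group stands para to the ring carbon attached to C7.

Reaction energies are ranked with their signs, the more negative being the lower, and not ranked at 1.0 kcal/mol or less apart; the same structures, those optimised in the gas phase, are used in both media; right-hand side less left-hand side, taken between the reactant and the product, each at its lowest located minimum: that is either member's reaction energy; the level B3LYP-D3(BJ)/def2-SVP and electronic energy are common to the four reaction energies.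

In the gas phase the 4-nitrophenyl member shows a reaction energy of -36.8 kcal/mol, the trimethylsilyl member one of -41.0 kcal/mol: a difference of 4.2 kcal/mol, and the trimethylsilyl member lies lower.

The 4-nitrophenyl member has a reaction energy of -33.7 kcal/mol in a conductor-like polarizable continuum model of acetonitrile, the trimethylsilyl member one of -38.6 kcal/mol; the two differ by 4.9 kcal/mol, with the trimethylsilyl member the lower.

The difference, the trimethylsilyl member's reaction energy less the 4-nitrophenyl member's, is itself a reaction energy: that of a formal exchange, the trimethylsilyl member's reaction run forwards and the 4-nitrophenyl member's run backwards.

The shifts from the gas phase to the conductor-like model of acetonitrile are +3.1 kcal/mol (the 4-nitrophenyl member) and +2.4 kcal/mol (the trimethylsilyl member); the difference reads -4.2 kcal/mol in the gas phase and -4.9 kcal/mol in the conductor-like model of acetonitrile and so changes by 0.7 kcal/mol.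

For this class the count runs over 122 pairs, which draw on 78 reactions: a reaction energy shifts by 1.8 kcal/mol in the median, a difference by 0.7 kcal/mol (sizes only); eight in ten differences change by 1.5 kcal/mol at most; ranking is possible in the gas phase for 107 pairs: in the conductor-like model of acetonitrile the ranking comes out the same in 93, opposite in 1, too close to call in 13; this pair is part of that count.

Looking ahead to the next pair of this class, take the difference in the conductor-like model of acetonitrile to be its value in the gas phase: within 1.5 kcal/mol of that value eight times out of ten; the ranking is kept in 93 of 107 ranked pairs; one reaction energy alone shifts by 1.8 kcal/mol in the median, at least double the 0.7 kcal/mol of a difference; whether the continuum model is right in itself, these counts do not say.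

In this pair the difference changes by 0.7 kcal/mol, within the rule's 1.5 kcal/mol; the trimethylsilyl member stays the lower member, in the gas phase and in the conductor-like model of acetonitrile.

How often such an estimate holds was counted on some computed cases of the class; for further cases it may hold less often.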